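The question is how high the barrier to this loss of dinitrogen lies and what its transition state looks like. What the forecaster could see was the structures and the bonds that change; what it could not see was any calculated energy, length or bond order. The step as drawn is `C[C@@:2]12C[C@@H](C(F)(F)C(F)(F)F)[C@@H:3]([CH:8]=[N:7]1)[N:4]=[N:6]2>>C[C:2]1=[N:7][CH:8]=[CH:3][C@H](C(F)(F)C(F)(F)F)C1.[N:4]#[N:6]`. The step drawn here, read from left to right, is a retro-Diels-Alder loss of dinitrogen from the bicyclic adduct of an azine and an alkene.

In the reactant, C2 carries the methyl group and is bonded to N6 and N7, while C3 is bonded to N4 and C8. N4 and N6 share a nitrogen-nitrogen double bond and leave as dinitrogen. Two bonds break, C2-N6 and N4-C3. C2-N7 rises to a double bond, C3-C8 rises to a double bond, N4-N6 rises to a triple bond, and C8-N7 drops to a single bond. The organic product is a six-membered ring.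

The forecaster reasoned that the two ends of the nitrogen bridge would behave very differently. Stretching N4-C3 first should spread negative character from C3 over C8 and N7, and it should leave the nitrogen pair on the tertiary carbon C2 as a good leaving group. Stretching C2-N6 first would put cationic character on C2 with poor help from N7. The forecaster judged that second route the worse one. The forecaster concluded that N4-C3 would be strongly stretched at the saddle point and that C2-N6 would be stretched only modestly. The forecaster expected the barrier to be lowered somewhat by the conjugation gained in the product and by electron withdrawal from the perfluoroalkyl substituent. The forecaster reasoned that a strongly exothermic step should not have a late transition state. It judged the transition state central, with one bond well stretched and the other only beginning to lengthen.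

Energies come next. What follows is electronic energy at B3LYP-D3(BJ)/def2-TZVP on geometries from B3LYP-D3(BJ)/def2-SVP in the gas phase, with each barrier counted from the reactant at its lowest located minimum, wherever nothing else is named. For the step from end to end the calculation gives a -38.4 kcal/mol reaction energy between the separate, relaxed molecules of the two sides, in electronic energy at B3LYP-D3(BJ)/def2-TZVP//B3LYP-D3(BJ)/def2-SVP in the gas phase. One set of structures, the saddle point and the minima on both sides as optimised at B3LYP-D3(BJ)/def2-SVP, gives a barrier in electronic energy above the reactant at its lowest located minimum in the gas phase of 7.0 kcal/mol at B3LYP-D3(BJ)/def2-SVP, 9.9 kcal/mol at M06-2X/6-31G(d), 9.4 kcal/mol at PBE0-D3(BJ)/def2-TZVP, 10.6 kcal/mol at ωB97X-D/6-311+G(d,p) and 5.5 kcal/mol at B3LYP-D3(BJ)/def2-TZVP. The blind forecast of 29.0 kcal/mol for the barrier in electronic energy above the reactant at its lowest located minimum at B3LYP-D3(BJ)/def2-TZVP//B3LYP-D3(BJ)/def2-SVP in the gas phase was 23.5 kcal/mol too high.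

The geometry of the two breaking bonds comes now. The optimised structures have C2-N6 at 1.52 Å at the reactant end of the path and C2-N6 at 1.80 Å at the transition state. The forecast of 1.85 Å for C2-N6 was 0.05 Å too long, which counts as a hit. The other breaking bond has N4-C3 at 1.51 Å at the reactant end of the path and then N4-C3 at 1.84 Å at the transition state. The forecast of 2.15 Å for N4-C3 was 0.31 Å too long.

The look of the saddle point is a matter of bond orders. The charges are IAO charges and the bond orders are of Wiberg's kind, in the IAO basis, at B3LYP-D3(BJ)/def2-SVP. The two breaking bonds show C2-N6 with a bond order of 0.57 at the transition state and N4-C3 with a bond order of 0.57. Around the ring the same structure has C2-N7 with a bond order of 1.24, C3-C8 with a bond order of 1.25 and C8-N7 with a bond order of 1.59. The departing nitrogen pair has N6-N4 with a bond order of 2.33. C2-N6 has made 37% of its change in bond order, and N4-C3 has made 39% of its change in bond order. N4-C3 and C2-N6 are about equally far along at the transition state, and along the path N4-C3 and C2-N6 change together. The path runs in one stage. On average the two breaking bonds stand at 38% of their change in bond order at the transition state. The blind forecast that the transition state would be central does not hold: the saddle point is early.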